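What sits on the atoms that react? The step as drawn is `O=[C:9]1[CH:4]=[C:5](c2ccco2)[C@@H:2]1Cl>>O=[C:9]=[CH:4]/[C:5](c1ccco1)=[CH:2]\Cl`. C2 carries a chlorine and a hydrogen and is a stereocentre. Its neighbour C5 carries a furan ring, attached through the furan carbon beside the ring oxygen. C4 carries a hydrogen, and C9 is the ketone carbon. The step drawn here, read from left to right, is an electrocyclic ring opening of a cyclobutenone to a vinylketene.

How are these atoms joined in the reactant? They form a four-membered ring. C9 is bonded to both C2 and C4, C4 is double-bonded to C5, and C5 closes the ring through its bond to C2.

Which bonds change? C9-C2 breaks, and this opens the ring between the ketone carbon and the chlorine-bearing carbon. C9-C4 rises to a double bond, C5-C2 rises to a double bond, and C4-C5 drops to a single bond.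

What is new in the product? C9 is now the central carbon of a ketene, double-bonded to oxygen and to C4. C2 is now an alkene carbon bearing chlorine and hydrogen, and it is no longer a stereocentre.

Barriers from the minimum at the reactant end of the path, in electronic energy, in the gas phase, on geometries optimised at B3LYP-D3(BJ)/def2-SVP. 33.5 kcal/mol at M06-2X/def2-TZVP, 34.1 kcal/mol at ωB97M-V/def2-TZVP: this step's barrier moves by +0.6 kcal/mol between the two. For that change the class's median is +0.9 kcal/mol over 96 steps computed alike; eight of ten lie between +0.6 kcal/mol and +1.5 kcal/mol; this step lies at the lower edge of that span. For a next step computed alike expect the barrier at ωB97M-V/def2-TZVP within 0.6 kcal/mol of its barrier at M06-2X/def2-TZVP plus the class's median: eight of ten or more of the counted steps lay inside. With nothing added this step's barriers at M06-2X/def2-TZVP and at ωB97M-V/def2-TZVP lie 0.6 kcal/mol apart; once the median is added the distance is 0.3 kcal/mol (the sum: 34.4 kcal/mol): within the allowance. This step is one of the 96 steps counted.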